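To the forecaster, the sulfur atom was the place to start. The reaction as drawn is `C[C:7](=[CH2:2])[CH2:3][S@@:9](C)=[N:8]C(=O)c1cc(F)cc(F)c1>>C[C:7]([CH2:2][N:8](C(=O)c1cc(F)cc(F)c1)[S:9]C)=[CH2:3]`. S9 carries a methyl group, the allyl carbon C3 and, by a double bond, the amide nitrogen N8. The acyl group on N8 ends in an aryl ring bearing two fluorines. C7 bears a methyl group and stands between C3 and the methylene end C2, to which it is double-bonded. On the right-hand side, C2-N8 forms, C3-S9 breaks, C2-C7 drops to a single bond and C7-C3 rises to a double bond, and N8 stays attached to S9, now by a single bond. As drawn, from left to right, this step is a [2,3] rearrangement of an allyl sulfilimine to an N-allyl sulfenamide.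

The forecaster pictured the nitrogen lone pair attacking C2 while C3-S9 stretched in one cyclic event. It reasoned that the acyl group and its fluorines would pull electron density from nitrogen. That pull should make the nitrogen a milder nucleophile and should raise the barrier slightly. The forecaster argued that the same group would also leave the reactant less burdened by charge. The methyl group on C7 should help the allyl fragment carry the partial positive charge of a loosening carbon-sulfur bond, and that help should lower the barrier. Sulfur bonds were thought to be long and weak, so the forecaster reasoned that stretching C3-S9 would be cheap. The forecaster inferred one figure for the barrier from these opposing effects. It expected C3-S9 to be stretched beyond its normal length at the saddle point, and it expected C2-N8 to be still open there. The forecaster concluded that the transition state would be central.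

The energies come next. The level is ωB97X-D/def2-TZVP//B3LYP-D3(BJ)/def2-SVP in the gas phase, the energies are given in electronic energy and a barrier is counted from the reactant at its lowest located minimum, unless something else is named. The step as a whole comes to a -15.3 kcal/mol reaction energy at ωB97X-D/def2-TZVP//B3LYP-D3(BJ)/def2-SVP in the gas phase, in electronic energy, between the reactant and the product, each at its lowest located minimum. A continuum around the molecule enters now: going from the gas phase to a conductor-like polarizable continuum model of toluene at B3LYP-D3(BJ)/def2-SVP, in electronic energy, raises the barrier, counted from the reactant at its lowest located minimum, by 1.1 kcal/mol. Beside that stands a second case: going from the gas phase to a conductor-like polarizable continuum model of acetonitrile at B3LYP-D3(BJ)/def2-SVP, in electronic energy, raises the barrier, counted from the reactant at its lowest located minimum, by 1.8 kcal/mol. How high is the climb in the gas phase? For the climb itself, with the saddle point and the minima on both sides kept as optimised at B3LYP-D3(BJ)/def2-SVP, the barrier in electronic energy above the reactant at its lowest located minimum in the gas phase comes to 15.0 kcal/mol at B3LYP-D3(BJ)/def2-SVP, 15.2 kcal/mol at B3LYP-D3(BJ)/6-31G(d), 23.1 kcal/mol at ωB97X-D/6-311+G(d,p), 21.9 kcal/mol at ωB97X-D/def2-SVP and 26.3 kcal/mol at ωB97X-D/def2-TZVP. The blind forecast of 19.0 kcal/mol for the barrier in electronic energy above the reactant at its lowest located minimum at ωB97X-D/def2-TZVP//B3LYP-D3(BJ)/def2-SVP in the gas phase lies 7.3 kcal/mol under the calculated value.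

How far apart are the reacting atoms at the saddle point? The bond to sulfur begins with a C3-S9 distance of 1.87 Å at the reactant end of the path and reaches a C3-S9 distance of 2.56 Å at the transition state. The forecast of 2.40 Å for C3-S9 is 0.16 Å shorter than the calculated value. For the new bond to nitrogen, the product carries a C2-N8 distance of 1.47 Å at the product end of the path, and the saddle point has a C2-N8 distance of 2.27 Å at the transition state. The forecast of 2.15 Å for C2-N8 is 0.12 Å shorter than the calculated value and counts as a hit.

The electronic side of the step comes last. For this question, by bond order is meant the Wiberg bond order in the IAO basis, by charge the IAO charge, at B3LYP-D3(BJ)/def2-SVP. The two bonds that form and break show a bond order of 0.29 for C2-N8 at the transition state and a bond order of 0.30 for C3-S9. The allyl skeleton between them has a bond order of 1.46 for C7-C3 and a bond order of 1.45 for C2-C7. On sulfur and nitrogen, the start of the path has 0.87 e on S9 at the reactant end of the path and -0.70 e on N8. The same two atoms at the saddle point have 0.52 e on S9 at the transition state and -0.56 e on N8. What remains is the progress of each bond along the path. C2-N8 has made 30% of its change in bond order, and C3-S9 has made 65% of its change in bond order. At the transition state, C2-N8 is less advanced than C3-S9. In the calculation, along the path C3-S9 changes before C2-N8, and the path runs in one stage. The two forming and breaking bonds have made 47% of their change in bond order on average at the transition state. The blind forecast that the transition state would be central holds: this is a central transition state.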